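Student: When a paper quotes a barrier for a step like this one, how far does the number depend on the level at which it was evaluated?

Tutor: Let us start with the molecule itself, `C/[CH:1]=[CH:5]/[N:9]=[C:6](/N)[CH2:8]C`. C1 and C5 are the two carbons of a double bond; C1 carries a methyl group and C5 is bonded to the nitrogen N9. N9 is doubly bonded to C6, and C6 holds an amino group and the methylene carbon C8, which is the inner carbon of an ethyl group. The chain C1, C5, N9, C6 is thus a run of alternating double and single bonds, with C8 hanging on its far end.

Now look at what it becomes, `C[CH:1](/[CH:5]=[N:9]\[C-:6]=[NH2+])[CH2:8]C`. The ethyl group has left C6 and sits on C1. In terms of bonds, C8-C6 breaks and C8-C1 forms. In the drawn structures C5-C1 and N9-C6 drop to single bonds, while C5-N9 and the bond from C6 to the amino nitrogen rise to double bonds. C6 is left with only two neighbours, N9 and the former amino nitrogen, and it is drawn with a negative formal charge next to a positively charged nitrogen. C1 now bears a methyl group, the ethyl group, a hydrogen and C5.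

A carbon group that walks from one end of a four-atom chain to the other raises two questions. How high is the saddle point above the starting minimum? And how much energy separates the two ends of the path?

Before any number, the convention: energies are given in electronic energy at B3LYP-D3(BJ)/def2-SVP in the gas phase, unless something else is named, and a barrier is counted from the minimum at the reactant end of the path. The saddle point and the minima on both sides were optimised there, and every other level is a single point on those structures. For the climb, the calculation finds a 79.8 kcal/mol barrier in electronic energy above the minimum at the reactant end of the path at B3LYP-D3(BJ)/def2-SVP in the gas phase. For the second question it yields a reaction energy in electronic energy between the minima at the two ends of the path at B3LYP-D3(BJ)/def2-SVP in the gas phase that comes to 25.9 kcal/mol.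

Now your question. Take the neighbouring level by name to begin with, the one with the dispersion term left off. There we get an 81.5 kcal/mol barrier in electronic energy above the minimum at the reactant end of the path at B3LYP/def2-SVP//B3LYP-D3(BJ)/def2-SVP in the gas phase, and going from B3LYP-D3(BJ)/def2-SVP to B3LYP/def2-SVP//B3LYP-D3(BJ)/def2-SVP, in electronic energy in the gas phase, raises the barrier, counted from the minimum at the reactant end of the path, by 1.8 kcal/mol. The ends of the path are separated by a reaction energy in electronic energy between the minima at the two ends of the path at B3LYP/def2-SVP//B3LYP-D3(BJ)/def2-SVP in the gas phase that comes to 26.3 kcal/mol.

Next come the two levels with the other basis set. One of them has an 84.8 kcal/mol barrier in electronic energy above the minimum at the reactant end of the path at M06-2X/def2-TZVP//B3LYP-D3(BJ)/def2-SVP in the gas phase. Against the geometry's own level, going from B3LYP-D3(BJ)/def2-SVP to M06-2X/def2-TZVP//B3LYP-D3(BJ)/def2-SVP, in electronic energy in the gas phase, raises the barrier, counted from the minimum at the reactant end of the path, by 5.1 kcal/mol. Alongside it stands a reaction energy in electronic energy between the minima at the two ends of the path at M06-2X/def2-TZVP//B3LYP-D3(BJ)/def2-SVP in the gas phase that comes to 28.5 kcal/mol.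

The remaining level returns an 84.6 kcal/mol barrier in electronic energy above the minimum at the reactant end of the path at ωB97M-V/def2-TZVP//B3LYP-D3(BJ)/def2-SVP in the gas phase. Its companion value is a reaction energy in electronic energy between the minima at the two ends of the path at ωB97M-V/def2-TZVP//B3LYP-D3(BJ)/def2-SVP in the gas phase that comes to 29.0 kcal/mol. As for the shift you asked about, going from B3LYP-D3(BJ)/def2-SVP to ωB97M-V/def2-TZVP//B3LYP-D3(BJ)/def2-SVP, in electronic energy in the gas phase, raises the barrier, counted from the minimum at the reactant end of the path, by 4.8 kcal/mol.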